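How high is the barrier when the carbon-nitrogen-sulfur chain of this ester meets bromoacetylene, and how far does that barrier differ from one setting of the calculation to another?

Let us take it slowly, starting with the groups on the reacting atoms in the reaction as drawn, `COC(=O)c1cccc([C:3]#[N+:7][S-:6])c1.Br[C:5]#[CH:2]>>COC(=O)c1cccc(-[c:3]2[n:7][s:6][cH:2][c:5]2Br)c1`. C3 carries a benzene ring, and that ring bears a methyl ester group in the meta position relative to C3. Beside C3 stands N7, joined to it by a triple bond and bearing a formal plus charge. S6 ends the chain, bound to N7 alone and bearing a formal minus charge. In the other reactant, C5 carries the bromine and C2 carries the hydrogen, and a triple bond joins those two carbons.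

The chain has two ends open to new bonds, C3 and S6, and the alkyne offers two carbons, C5 and C2. The product shows how they pair up: `COC(=O)c1cccc(-[c:3]2[n:7][s:6][cH:2][c:5]2Br)c1`. There C3 is bonded to C5, and S6 is bonded to C2. The bromine therefore stands on the ring carbon next to the one that carries the benzene ring, and the hydrogen stands on the ring carbon next to sulfur. Walk round the new ring and you pass C3, N7, S6, C2 and C5, then arrive back at C3. The product thus holds a five-membered ring of three carbons, one nitrogen and one sulfur. Two bonds form in this step, C3-C5 and S6-C2. The methyl ester group stands outside the new ring, and none of its bonds changes.

Now to the height of the barrier.

Each number in a solvent rests on single points at the gas-phase geometries, in electronic energy at B3LYP-D3(BJ)/def2-SVP, and is set against the gas phase; the barrier is counted from the complex of the two partners; up to 0.5 kcal/mol counts as about the same. For this step the calculation finds a barrier of 15.7 kcal/mol in the gas phase. With the conductor-like model, acetonitrile raises the barrier by 0.4 kcal/mol; toluene raises it by 0.1 kcal/mol: both count as about the same as in the gas phase. With SMD, acetonitrile raises the barrier by 0.1 kcal/mol; toluene raises it by 0.2 kcal/mol: both count as about the same as in the gas phase. The conductor-like model and SMD lie within 0.5 kcal/mol of each other in the barrier, for each solvent. By charge is meant the IAO charge. The labelled atoms are C3, N7 and S6 in the chain of the aryl-bearing reactant and C5 and C2 in the bromoalkyne; at them C3-C5 and S6-C2 form as new bonds, and the two triple bonds of the reactants change in bond order. Signs aside, the labelled atoms bear about as much charge at the transition state as at the reactant end of the path. Of every 100 steps computed alike whose labelled atoms bear about as much charge, signs aside, at the transition state, acetonitrile in the conductor-like model lowers the barrier in 46, leaves it about the same in 36 and raises it in 18: this step is one of the 36 with about the same barrier; in SMD acetonitrile leaves this step's barrier about the same.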